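`C[C@@H:6]1[CH:1]=[C:8](C(F)(F)F)[CH2:7][C:3](=O)[O:2]1`

The ring as drawn has six atoms. A methyl group sits on C6, which also carries the ring oxygen O2. A trifluoromethyl group sits on C8, at one end of the ring double bond to C1. C7 is a methylene between C8 and the carbonyl carbon C3. The step as drawn is `C[C@@H:6]1[CH:1]=[C:8](C(F)(F)F)[CH2:7][C:3](=O)[O:2]1>>C/[CH:6]=[CH:1]/[C:8](C(F)(F)F)=[CH2:7].O=[C:3]=[O:2]`.

As drawn, from left to right, this step is a retro-hetero-Diels-Alder loss of carbon dioxide from a 3,6-dihydro-2-pyranone to a diene.

Which bonds must change? Comparing the two sides, C6-O2 breaks and C7-C3 breaks. C1-C6 rises to a double bond, and C7-C8 rises to a double bond. C8-C1 drops to a single bond, and O2-C3 rises to a double bond in the departing carbon dioxide.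

What might one foresee from these structures alone? The forecaster pictured both bonds breaking in one concerted event. It reasoned that the barrier should reflect the stretching of both bonds and a partial loss of the ester's stabilisation. It expected the methyl group on C6 to trim the barrier slightly. The forecaster argued that two sigma bonds would be traded for two pi bonds and the second carbon-oxygen double bond of carbon dioxide, mistakenly leaving out the C8-C1 pi bond, which is also lost. It expected the step to release energy, and it reasoned that the release should stay moderate since carbon dioxide would bind only weakly in such an adduct.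

How high is the climb? Barriers are counted from the reactant at its lowest located minimum; unless something else is named they are given in electronic energy, in the gas phase, at ωB97M-V/def2-TZVP//B3LYP-D3(BJ)/def2-SVP. The step needs a 45.0 kcal/mol barrier in electronic energy above the reactant at its lowest located minimum at ωB97M-V/def2-TZVP//B3LYP-D3(BJ)/def2-SVP in the gas phase. The blind forecast of 41.0 kcal/mol for the barrier in electronic energy above the reactant at its lowest located minimum at ωB97M-V/def2-TZVP//B3LYP-D3(BJ)/def2-SVP in the gas phase came out 4.0 kcal/mol too low.

Does another starting point change the figure? The minimum at the reactant end of the path is a zero of its own. The calculation has a 45.0 kcal/mol barrier in electronic energy above the minimum at the reactant end of the path at ωB97M-V/def2-TZVP//B3LYP-D3(BJ)/def2-SVP in the gas phase.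

What do other methods give on the same geometries? The barrier in electronic energy above the reactant at its lowest located minimum in the gas phase, always with the saddle point and the minima on both sides as optimised at B3LYP-D3(BJ)/def2-SVP, comes to 38.8 kcal/mol at B3LYP-D3(BJ)/def2-SVP, 46.3 kcal/mol at M06-2X/def2-TZVP, 46.6 kcal/mol at ωB97X-D/def2-SVP, 43.8 kcal/mol at ωB97X-D/def2-TZVP and 45.0 kcal/mol at ωB97M-V/def2-TZVP.

How far does each one move from the method that supplied the geometries? Taking them in turn, set against B3LYP-D3(BJ)/def2-SVP, M06-2X/def2-TZVP//B3LYP-D3(BJ)/def2-SVP raises the barrier, counted from the reactant at its lowest located minimum, by 7.4 kcal/mol, both in electronic energy in the gas phase. Next, set against B3LYP-D3(BJ)/def2-SVP, ωB97X-D/def2-SVP//B3LYP-D3(BJ)/def2-SVP raises the barrier, counted from the reactant at its lowest located minimum, by 7.8 kcal/mol, both in electronic energy in the gas phase. Finally, set against B3LYP-D3(BJ)/def2-SVP, ωB97X-D/def2-TZVP//B3LYP-D3(BJ)/def2-SVP raises the barrier, counted from the reactant at its lowest located minimum, by 5.0 kcal/mol, both in electronic energy in the gas phase.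

Where does the step lead? Its end point comes with a reaction energy of 1.5 kcal/mol in electronic energy between the minima at the two ends of the path at ωB97M-V/def2-TZVP//B3LYP-D3(BJ)/def2-SVP in the gas phase. A second figure for the same path is a reaction energy of 0.6 kcal/mol in electronic energy between the minima at the two ends of the path at B3LYP-D3(BJ)/def2-SVP in the gas phase. The diene and carbon dioxide can also be treated as two molecules apart. The calculation then arrives at a reaction energy of 3.4 kcal/mol in electronic energy between the separate, relaxed molecules of the two sides at ωB97M-V/def2-TZVP//B3LYP-D3(BJ)/def2-SVP in the gas phase. As for the energy of the whole step, the blind forecast of -8.0 kcal/mol for the reaction energy in electronic energy between the separate, relaxed molecules of the two sides at ωB97M-V/def2-TZVP//B3LYP-D3(BJ)/def2-SVP in the gas phase came out 11.4 kcal/mol too low.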